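Start with the groups that sit on the reacting atoms, and read them off this drawing: `C=[CH:8][C@@H:2](O)[N:7](C)[NH:9]N>>C/[N:7]=[CH:2]\O.C=[CH:8][NH:9]N`. In this step a carbon-nitrogen bond forms, a carbon-carbon bond breaks, a nitrogen-nitrogen bond breaks and a carbon-nitrogen single bond becomes a double bond; the steps of its class, steps that start from one molecule, taken from a public data set and computed anew, all share this pattern of bonds between the same elements. The class takes in which changing bonds share an atom and leaves out all else in a structure; in size the members go up to 9 non-hydrogen atoms.

What do you have on the left? One open-chain molecule with a chain of three nitrogen atoms, capped at one end by a terminal amino group and at the other by C2. C2 is a stereocentre: it bears a hydroxyl group and a hydrogen, and it links C8 to N7. C8 is the inner carbon of a vinyl group, with one hydrogen and a double bond to a terminal methylene. And what sits on the nitrogens? N7 carries a methyl group besides C2 and N9, while N9 carries a hydrogen and the terminal amino group.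

Which bonds change? C2-C8 breaks and N7-N9 breaks. N9-C8 forms. C2-N7 rises to a double bond. At the saddle point, C2, C8, N9 and N7 form a ring of four atoms.

What comes out? Two molecules. In `C/[N:7]=[CH:2]\O` the new double bond joins C2 to N7, with the hydroxyl group and a hydrogen on C2 and the methyl group on N7. In `C=[CH:8][NH:9]N`, vinylhydrazine, the new bond puts the vinyl group on N9, which also bears a hydrogen and the amino group.

B3LYP-D3(BJ)/def2-SVP for energies, geometries and harmonic frequencies alike, an ideal gas at 298.15 K and 1 atm; in this class one molecule passes through the saddle point, and barriers count from the minimum at the reactant end of the path. The Gibbs free energy of activation is the electronic barrier plus the changes in zero-point energy and thermal enthalpy, plus the entropy term, which is minus the temperature times the change in entropy. This step's barrier is 65.1 kcal/mol in electronic energy and 63.8 kcal/mol in free energy: a correction of -1.3 kcal/mol. In the 55 steps counted for this class the median correction is -2.7 kcal/mol, four in five from -4.3 kcal/mol to -1.0 kcal/mol; this step's correction lies inside that range. A margin of 1.7 kcal/mol around the electronic barrier less 2.7 kcal/mol took in at least four in five of these steps: keep it for a further step. 65.1 kcal/mol less 2.7 kcal/mol leaves 62.4 kcal/mol; computed: 63.8 kcal/mol; the gap, 1.4 kcal/mol, lies inside the margin.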